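What are the barrier, the lengths of the two forming bonds and the position of the transition state for the step `CO/[CH:8]=[CH:1]/[CH:6]=[CH:4]/CCC/[CH:3]=[CH:9]/Cl>>CO[C@@H:8]1[CH:1]=[CH:6][C@@H:4]2CCC[C@H:3]2[C@@H:9]1Cl`?

The forecaster thought of the methoxy group on C8 as a strong donor that would raise the electron density most at the remote terminus C4. The step drawn here, read from left to right, is an intramolecular Diels-Alder reaction. The chain C8, C1, C6, C4 is the diene, with the methoxy group on its terminus C8. The dienophile is the C3-C9 double bond, with the chlorine atom on C9, and a three-carbon tether links C3 to C4. Two bonds form: C4-C3 closes the five-membered ring and C8-C9 closes the six-membered ring. C1-C6 rises to a double bond, and C8-C1, C6-C4 and C9-C3 each drop to a single bond. C3 and C4 end up shared by both rings, and the carbons bearing the methoxy group and the chlorine atom end up as neighbours in the six-membered ring.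

The forecaster reasoned that C4 would be the nucleophilic end of the diene. It reasoned that chlorine on C9 would withdraw inductively and leave C3 as the more electrophilic end of the dienophile. The forecaster inferred that electronic matching should favour early, strong bonding between C4 and C3. The forecaster argued that the short tether would push the same way by holding these two carbons close. One would expect, on this reasoning, a clearly asynchronous transition state with C4-C3 short and C8-C9 still long. The forecaster concluded that the transition state would be central because one bond would have only started while the other had gone some way. For the height of the climb, the forecaster reasoned that one donor on the diene and only a weak halogen on the dienophile would give slight electronic activation. It judged that the trans fusion should also tax the tether somewhat.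

Now to the calculated structure. The calculation locates a saddle point with a trans ring fusion and a single imaginary frequency of 500i cm-1. The path has a single stage.

The bond between the carbons bearing the methoxy group and the chlorine atom is the place to begin. The optimised saddle point has C8-C9 measuring 2.30 Å at the transition state, on the way to C8-C9 measuring 1.56 Å at the product end of the path. The blind forecast of 2.50 Å for C8-C9 at the transition state turned out 0.20 Å too long.

The bond that closes the five-membered ring comes next. Here the same structure has C4-C3 measuring 2.12 Å, on the way to C4-C3 measuring 1.53 Å at the product end of the path. The blind forecast of 2.05 Å for C4-C3 at the transition state turned out 0.07 Å too short, which counts as a hit.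

How far along the path does this structure stand? By bond order is meant the Wiberg bond order in the IAO basis, by charge the IAO charge, at B3LYP-D3(BJ)/def2-SVP. The saddle point carries a bond order of 0.33 for C8-C9 at the transition state and a bond order of 0.42 for C4-C3. Within the diene chain it carries a bond order of 1.41 for C1-C6, a bond order of 1.40 for C8-C1 and a bond order of 1.42 for C6-C4. C8-C9 stands at 34% of its change in bond order, and C4-C3 stands at 43% of its change in bond order. The two forming bonds have made 38% of their change in bond order on average, with a synchronicity of 0.89 at the transition state. The blind forecast that the transition state would be central does not hold: the transition state is early.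

The energy of the step remains. Unless the sentence names something else, read every energy as electronic energy with zero-point energy at ωB97M-V/def2-TZVP on geometries from B3LYP-D3(BJ)/def2-SVP in the gas phase and every barrier as measured from the minimum at the reactant end of the path. The step as a whole comes with a reaction energy of -31.0 kcal/mol at ωB97M-V/def2-TZVP//B3LYP-D3(BJ)/def2-SVP in the gas phase, in electronic energy with zero-point energy, between the minima at the two ends of the path. For the climb to the saddle point, one set of structures, the saddle point and the minima on both sides as optimised at B3LYP-D3(BJ)/def2-SVP, gives a barrier in electronic energy with zero-point energy above the minimum at the reactant end of the path in the gas phase of 22.8 kcal/mol at B3LYP-D3(BJ)/def2-SVP, 22.7 kcal/mol at B3LYP-D3(BJ)/6-31G(d), 25.2 kcal/mol at M06-2X/6-311+G(d,p), 20.0 kcal/mol at PBE0-D3(BJ)/def2-SVP and 27.0 kcal/mol at ωB97M-V/def2-TZVP. The blind forecast of 26.0 kcal/mol for the barrier in electronic energy with zero-point energy above the minimum at the reactant end of the path at ωB97M-V/def2-TZVP//B3LYP-D3(BJ)/def2-SVP in the gas phase turned out 1.0 kcal/mol too low, which counts as a hit.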